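Start with what you can read straight off the drawing, and take the reacting atoms one at a time. The reaction in front of you is `C[C:9](C)=[S+:1][O-:8].COC[C:7]#[CH:2]>>COC[C:7]1=[CH:2][C:9](C)(C)[S:1][O:8]1`. On the left stands `C[C:9](C)=[S+:1][O-:8]`. What sits on C9? Two methyl groups, and a double bond to S1. S1 carries a positive formal charge, and O8, bonded to S1, carries a negative one. Next to it stands `[CH:2]#[C:7]COC`. What sits on its two triple-bonded carbons? C2 bears a hydrogen, and C7 bears the methoxymethyl group.

Now look at the right-hand side. The product as drawn carries a ring of five atoms. Walk round it and you meet O8, C7, C2, C9 and S1. Which bonds are new? Two bonds form: C9-C2 joins the carbon with the two methyl groups to the carbon with the hydrogen, and O8-C7 joins the oxygen to the carbon with the methoxymethyl group. C9-S1, drawn double on the left, drops to a single bond. C2-C7, drawn triple on the left, stands as a double bond in the ring. The product as drawn has no formal charges.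

The step drawn here, read from left to right, is a 1,3-dipolar cycloaddition of a sulfine (a thiocarbonyl oxide) to an alkyne.

The drawing leaves open where the transition state lies and how high it stands, and we take those up as we walk along the path. Unless something else is named, an energy here is an electronic energy at B3LYP-D3(BJ)/def2-SVP in the gas phase and a barrier is counted from the complex of the two partners. The bond orders are of Wiberg's kind, in the IAO basis.

Keep your eye on C9 and C2, and on O8 and C7. The point at 24% of the stretch of the path in which the bonds change has an electronic energy at B3LYP-D3(BJ)/def2-SVP in the gas phase of 17.4 kcal/mol above the complex of the two partners, with 2.31 Å for C9-C2 (bond order 0.21), 2.34 Å for O8-C7 (0.15).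

Where does the transition state lie? 36% of the stretch of the path in which the bonds change lies before the transition state. How high does it stand? The calculation gives a barrier that comes to 19.2 kcal/mol in electronic energy above the complex of the two partners at B3LYP-D3(BJ)/def2-SVP in the gas phase. Beside it stands a barrier that comes to 26.5 kcal/mol in electronic energy above the complex of the two partners at ωB97M-V/def2-TZVP//B3LYP-D3(BJ)/def2-SVP in the gas phase. And how far have the bonds come at that saddle point? Judged by how far the bond changes have come at the transition state, 31% on average (under 40% early, over 60% late), the transition state is early; the per cent of the stretch says where it lies on the way, which is another measure. Along the path the bonds change in one stage.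

Now look again at C9-C2 and O8-C7, the two new bonds of the ring. The point at 97% of the stretch of the path in which the bonds change has an electronic energy at B3LYP-D3(BJ)/def2-SVP in the gas phase of 34.8 kcal/mol below the complex of the two partners, with 1.57 Å for C9-C2 (bond order 0.97), 1.46 Å for O8-C7 (0.97).

The path goes on beyond the point at 97% of that stretch: the energy there is still 19.5 kcal/mol above the minimum at the product end of the path. The step comes with a -54.3 kcal/mol reaction energy in electronic energy between the minima at the two ends of the path at B3LYP-D3(BJ)/def2-SVP in the gas phase. Oxidised sulfur needs a larger basis than def2-SVP. With the geometries unchanged, a better level, ωB97M-V/def2-TZVP, gives this step a reaction energy of -45.0 kcal/mol.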